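The reactant `C[C:8]1=[C:7](O)[CH:5](C)[CH2:3]1` is a four-membered carbon ring. C8 and C7 share the ring's double bond; C8 carries a methyl group and C7 a hydroxy group. The other two ring atoms are saturated: C5 bears a methyl group and a hydrogen, and C3 is a methylene. The product `[CH2:3]=[C:8](C)/[C:7](O)=[CH:5]/C` is an open chain in which the same four carbons are still joined in the sequence C3, C8, C7, C5. Read with labels, the step is `C[C:8]1=[C:7](O)[CH:5](C)[CH2:3]1>>C[C:8](/[C:7](O)=[CH:5]/C)=[CH2:3]`. The ring bond C5-C3 breaks. C5-C7 rises to a double bond, C7-C8 drops to a single bond, and C3-C8 rises to a double bond. The four reacting atoms are the ring itself, so the transition state is a ring of four atoms.

From the structures one would expect an opening without an intermediate. The forecaster reasoned that four electrons would shift around the ring in a single event, so the path should run in one stage. The forecaster thought that the barrier would come mainly from stretching a ring bond ahead of any return from the new pi overlap. It reasoned that the methyl group on C5 would weaken the breaking bond and bring the barrier somewhat below that of the unsubstituted ring, while the hydroxy group and the other methyl group were expected to count for almost nothing. The forecaster argued that the breaking bond would have to be stretched a good way ahead of the new pi bonds, so the transition state should be central.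

Two conventions are needed to follow the path: what follows is electronic energy at B3LYP-D3(BJ)/def2-SVP in the gas phase wherever nothing else is named, with each barrier counted from the minimum at the reactant end of the path, and by bond order is meant the Wiberg bond order in the IAO basis, by charge the IAO charge. The thing to watch in the molecule is the separation of C5 and C3 across the ring. Near the start, 5% into the stretch of the path in which the bonds change, the electronic energy at B3LYP-D3(BJ)/def2-SVP in the gas phase stands at 18.8 kcal/mol above the minimum at the reactant end of the path; C5-C3 is 1.78 Å long (bond order 0.91). The next question is where the top of the profile stands, and the transition state lies at 42% of the stretch of the path in which the bonds change. The calculation gives for it a barrier of 34.5 kcal/mol in electronic energy above the minimum at the reactant end of the path at B3LYP-D3(BJ)/def2-SVP in the gas phase. On the same geometries the second method gives a barrier of 37.2 kcal/mol in electronic energy above the minimum at the reactant end of the path at ωB97M-V/def2-TZVP//B3LYP-D3(BJ)/def2-SVP in the gas phase. On the height: the blind forecast of 31.0 kcal/mol for the barrier in electronic energy above the minimum at the reactant end of the path at B3LYP-D3(BJ)/def2-SVP in the gas phase came out 3.5 kcal/mol too low. On the place of the saddle point: the blind forecast that the transition state would be central holds: judged by how far the bond changes have come, the transition state is central. For the ring bond itself, C5-C3 reaches half of its change at 46% of the stretch of the path in which the bonds change. Beyond the top the same two carbons are again the place to look: 77% into the stretch of the path in which the bonds change, the electronic energy at B3LYP-D3(BJ)/def2-SVP in the gas phase stands at 20.7 kcal/mol above the minimum at the reactant end of the path; C5-C3 is 2.49 Å long (bond order 0.19). On the shape of the profile: the blind forecast that the path would run in one stage holds: the path has a single stage.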